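`C[C-:9]=[N+:8]=[C:5](C)C.[CH4:1]`

Straight off the drawing: one methyl group sits on C9, two methyl groups sit on C5, and N8 lies between those two carbons, while the other molecule offers C1 with H1 on it. The step as drawn is `C[C-:9]=[N+:8]=[C:5](C)C.[CH4:1]>>C[C:9](=[N:8][CH:5](C)C)[CH3:1]`. In this step, as in every member of its class, a carbon-carbon bond forms, a carbon-hydrogen bond forms, a carbon-hydrogen bond breaks and a carbon-nitrogen double bond becomes a single bond; the members are steps that start from two molecules, all from a public data set and recomputed here. Of a structure only the changing bonds, and which of them have an atom in common, decide on membership; 10 non-hydrogen atoms is the largest member's size.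

Now the molecules, for my own later use. The first molecule, `C[C-:9]=[N+:8]=[C:5](C)C`, is an open chain of C9, N8 and C5 with its two methyl-bearing ends, and N8 has a double bond to each of those carbons. Formal charges: negative on C9, positive on N8, and the molecule is neutral overall. Neither C9 nor C5 carries a hydrogen here. The second molecule, `[CH4:1]`, is methane: C1 carries H1 and three further hydrogens. Methane is split at C1-H1, which breaks. C1, with its three remaining hydrogens, ends up on C9, where C1-C9 forms as a new bond. H1 ends up on C5, where C5-H1 forms as a new bond. C5-N8 drops to a single bond. New in the product `C[C:9]([CH3:1])=[N:8][CH:5](C)C`: C9 bears two methyl groups and is uncharged, C5 bears two methyl groups and the former H1, and N8 is uncharged.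

Both barriers are electronic energies in the gas phase, counted from the separated molecules, on geometries from B3LYP-D3(BJ)/def2-SVP. The barrier of this step: 39.9 kcal/mol at B3LYP-D3(BJ)/def2-SVP; 42.2 kcal/mol at ωB97M-V/def2-TZVP; the move, +2.3 kcal/mol. Of its class 78 steps are computed alike: for them that move has a median of +3.1 kcal/mol, and eight of ten lie between +1.0 kcal/mol and +6.3 kcal/mol: this step lies inside that span. A median move of +3.1 kcal/mol is less than the scatter around it: the allowance counts for more than the median; the barrier at ωB97M-V/def2-TZVP of a next step computed alike is estimated by its barrier at B3LYP-D3(BJ)/def2-SVP with the class's median added, give or take 3.2 kcal/mol: in the class itself that held for eight of ten or more of the steps. With nothing added this step's barriers at B3LYP-D3(BJ)/def2-SVP and at ωB97M-V/def2-TZVP lie 2.3 kcal/mol apart; the class's median added gives a sum of 43.0 kcal/mol, 0.8 kcal/mol away: within the allowance. This step is itself among the 78 steps counted.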